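`O=[N+]([O-])c1ccc([C:7]#[N+:3][CH2-:6])cc1.c1coc([C:9]#[CH:5])c1>>O=[N+]([O-])c1ccc([C:7]2=[N:3][CH2:6][CH:5]=[C:9]2c2ccco2)cc1`

`O=[N+]([O-])c1ccc([C:7]#[N+:3][CH2-:6])cc1.FC(F)[C:9]#[CH:5]>>O=[N+]([O-])c1ccc([C:7]2=[N:3][CH2:6][CH:5]=[C:9]2C(F)F)cc1`

One class holds both reactions shown: taken from left to right as drawn, either one is a 1,3-dipolar cycloaddition of a nitrile ylide to an alkyne.

A single group separates the two reactions: the 2-furyl member carries a 2-furyl ring on C9 of the alkyne, and the difluoromethyl member carries a difluoromethyl group at that position. On the left-hand side of each reaction stand two separate molecules. One is the same nitrile ylide in both members: a nitrophenyl ring on C7, C7 triply bonded to N3, and N3, with a formal positive charge, bonded to the methylene carbon C6, which bears a formal negative charge. The other is an alkyne with a hydrogen on C5 and the varied group on C9. On the right-hand side stands one molecule, built on a five-membered ring of C7, N3, C6, C5 and C9, and it carries neither of those formal charges. That ring holds two bonds absent from the left-hand side: C7-C9 forms and C6-C5 forms. No bonded pair of atoms is parted. As drawn, the triple bonds C9-C5 and C7-N3 of the left-hand side are double bonds on the right-hand side. The varied group sits directly on C9, an atom whose bonds change: on an alkyne carbon at the left, and at the right on a ring carbon bonded to C7 and C5. The 2-furyl ring is attached through the ring carbon beside its oxygen, the difluoromethyl group through the carbon bearing both fluorines.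

Right-hand side less left-hand side, taken between the separate, relaxed molecules of the two sides: that is either member's reaction energy; two reaction energies within 1.0 kcal/mol of each other are too close to call; otherwise the more negative one is named as the lower; the same structures, those optimised at B3LYP-D3(BJ)/def2-SVP, are used at both levels; neither the kind of energy nor the medium changes: each number is an electronic reaction energy in the gas phase. At B3LYP-D3(BJ)/def2-SVP, -92.9 kcal/mol is computed as the reaction energy of the 2-furyl member, -98.1 kcal/mol as that of the difluoromethyl member; the two differ by 5.2 kcal/mol, with the difluoromethyl member the lower. The reaction energies at B3LYP-D3(BJ)/def2-TZVP are -87.1 kcal/mol (the 2-furyl member) and -90.8 kcal/mol (the difluoromethyl member): a difference of 3.7 kcal/mol, and the difluoromethyl member lies lower. On paper, the difluoromethyl member's reaction forwards and the 2-furyl member's backwards add up to an exchange, whose energy is the difluoromethyl member's reaction energy less the 2-furyl member's. As the level changes, the 2-furyl member's reaction energy shifts by +5.8 kcal/mol, the difluoromethyl member's by +7.3 kcal/mol; the difference between the two changes by 1.5 kcal/mol, from -5.2 kcal/mol to -3.7 kcal/mol. For 330 counted pairs from 305 reactions of the class, one reaction energy shifts by 5.7 kcal/mol and a pair's difference by 0.3 kcal/mol (median sizes); in eight pairs out of ten the difference changes by 0.6 kcal/mol at most; for the 193 pairs that can be ranked at B3LYP-D3(BJ)/def2-SVP, the ranking at B3LYP-D3(BJ)/def2-TZVP is the same in 174, reversed in none and too close to call in 19; this pair is one of the pairs counted for the class. On a further pair from this class, the difference at B3LYP-D3(BJ)/def2-SVP is kept as the estimate at B3LYP-D3(BJ)/def2-TZVP, with 0.6 kcal/mol either way covering eight cases out of ten; in 174 of the 193 ranked pairs the lower member stays the same; for a single reaction energy the median shift is 5.7 kcal/mol: at least twice a difference's 0.3 kcal/mol; the accuracy of either level is not what these counts test. This pair: a change of 1.5 kcal/mol in the difference, outside the 0.6 kcal/mol that covers eight pairs in ten; the ranking is the same both times: the difluoromethyl member lies lower at B3LYP-D3(BJ)/def2-SVP and at B3LYP-D3(BJ)/def2-TZVP.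

How often such an estimate holds was counted on some computed cases of the class; for further cases it may hold less often.

On the same geometries the more reliable ωB97M-V/def2-TZVP gives reaction energies of -97.9 kcal/mol for the 2-furyl member and -101.0 kcal/mol for the difluoromethyl member.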